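`COC[C:7]1=[CH:8][C@@H:3]2CC[C@H:5]1[C:2]2=[O:9]`

A: C3-C2 and C5-C2 break, and C2 leaves with O9 as carbon monoxide, `[C-:2]#[O+:9]`. In `COC[C:7]1=[CH:8][C@@H:3]2CC[C@H:5]1[C:2]2=[O:9]` the carbonyl carbon C2 bridges C3 and C5, and the only ring double bond is C7-C8. C3-C8 rises to a double bond, C7-C5 rises to a double bond, C2-O9 rises to a triple bond, and C8-C7 drops to a single bond.

B: What remains of the hydrocarbon frame?

A: The product `COCC1=CCCC=C1`, a six-membered ring with two double bonds and the methoxymethyl group still in place.

B: Good, the structures are clear. How high is the saddle point of this step, and which number deserves the name barrier?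

A: We need a convention for that. The level is ωB97M-V/def2-TZVP//B3LYP-D3(BJ)/def2-SVP in the gas phase and the energies are given in electronic energy, unless something else is named; a barrier is counted from the reactant at its lowest located minimum. For the loss of carbon monoxide, the calculation finds a 37.1 kcal/mol barrier in electronic energy above the reactant at its lowest located minimum at ωB97M-V/def2-TZVP//B3LYP-D3(BJ)/def2-SVP in the gas phase.

B: That is the bare electronic energy. What happens once zero-point energy enters?

A: The step then carries a 34.9 kcal/mol barrier in electronic energy with zero-point energy above the reactant at its lowest located minimum at ωB97M-V/def2-TZVP//B3LYP-D3(BJ)/def2-SVP in the gas phase.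

B: And enthalpy?

A: Here the step has a 35.2 kcal/mol barrier in enthalpy above the reactant at its lowest located minimum at ωB97M-V/def2-TZVP//B3LYP-D3(BJ)/def2-SVP in the gas phase.

B: And free energy?

A: Its value for this step is a 35.0 kcal/mol barrier in free energy (harmonic, 1 atm) above the reactant at its lowest located minimum at ωB97M-V/def2-TZVP//B3LYP-D3(BJ)/def2-SVP in the gas phase.

B: What is the shift itself, from electronic to free energy?

A: Going from electronic energy to free energy (harmonic, 1 atm) at B3LYP-D3(BJ)/def2-SVP in the gas phase lowers the barrier, counted from the reactant at its lowest located minimum, by 2.1 kcal/mol.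

B: That count treats every vibration as harmonic. What is the alternative for the soft ones?

A: In the treatment of low modes after Grimme, each vibration's entropy lies between that of a harmonic oscillator and that of a free rotor, the softer the vibration the closer to the rotor, while zero-point energy and enthalpy stay harmonic. For this molecule it yields a 34.7 kcal/mol barrier in free energy (low modes after Grimme, 1 atm) above the reactant at its lowest located minimum at ωB97M-V/def2-TZVP//B3LYP-D3(BJ)/def2-SVP in the gas phase.

B: And the standard state?

A: The harmonic treatment gives a 35.0 kcal/mol barrier in free energy (harmonic, 1 M) above the reactant at its lowest located minimum at ωB97M-V/def2-TZVP//B3LYP-D3(BJ)/def2-SVP in the gas phase. Grimme's treatment gives a 34.7 kcal/mol barrier in free energy (low modes after Grimme, 1 M) above the reactant at its lowest located minimum at ωB97M-V/def2-TZVP//B3LYP-D3(BJ)/def2-SVP in the gas phase.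

B: All of these start from the reactant at its lowest located minimum. Does the path offer another start?

A: The path begins in a minimum at its reactant end, a starting point of its own. Counted from there, the step has a 36.4 kcal/mol barrier in electronic energy above the minimum at the reactant end of the path at ωB97M-V/def2-TZVP//B3LYP-D3(BJ)/def2-SVP in the gas phase.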